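Which bonds have to be made and broken between the labelled atoms of `C/[N+:5]([CH2-:6])=[CH:9]\C#N.CO[CH:2]=[CH2:4]>>CO[C@@H:2]1[CH2:6][N:5](C)[C@@H:9](C#N)[CH2:4]1`?

As drawn, from left to right, this step is a 1,3-dipolar cycloaddition of an azomethine ylide to an alkene.

C9-C4 and C6-C2 form, two new bonds, and C4-C2 and N5-C9 each drop to a single bond. No pair of atoms loses its bond altogether.

What stands at the reacting atoms of the azomethine ylide? N5 is its middle atom, with a formal positive charge and a methyl group. C6 is a methylene end with a formal negative charge, joined to N5 by a single bond. C9 is joined to N5 by a double bond and bears one hydrogen and the cyano group.

What stands at the reacting atoms of the alkene? This molecule is methyl vinyl ether. C2 bears the methoxy group and one hydrogen, and C4 is a methylene end.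

What is new in the product? A five-membered ring closes through N5, C6, C2, C4 and C9. N5 is now a neutral amine nitrogen, and its methyl group stays on it as a ring substituent. C2 and C9 are now ring carbons that each carry one substituent.

Measured from the separated molecules, the two barriers share one level, B3LYP-D3(BJ)/def2-SVP in the gas phase, which also gave geometries and harmonic frequencies; in this class two molecules meet at the saddle point. At absolute zero the vibrations still hold energy, the zero-point energy; its change up to the saddle point corrects the electronic barrier. This step's barrier goes from 3.7 kcal/mol in electronic energy to 4.8 kcal/mol with zero-point energy: by +1.1 kcal/mol. 62 of this class's steps give a median correction of +1.6 kcal/mol; their middle four fifths span +1.2 kcal/mol to +1.8 kcal/mol; the step told here lies under that range. With only the electronic barrier of a further step in hand: add 1.6 kcal/mol, keep 0.4 kcal/mol as margin; at least four of five counted steps lay inside. Applied here the rule yields 5.3 kcal/mol, the calculation 4.8 kcal/mol; that leaves 0.5 kcal/mol, which is outside the margin.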